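Let us start with what is drawn on the board. The diene `[CH2:8]=[CH:2]/[CH:1]=[CH:3]/F` carries a fluorine on C3, while its other end, C8, is a plain methylene end. In the enal `O=C/[CH:6]=[CH:4]/C(F)(F)F`, the aldehyde group sits on C6 and the trifluoromethyl group sits on C4. We read the bond changes straight off the drawing. C8-C4 forms and C3-C6 forms. C8-C2 drops to a single bond, C1-C3 drops to a single bond, C4-C6 drops to a single bond, and C2-C1 rises to a double bond. The product `O=C[C@H]1[C@@H](F)C=CC[C@@H]1C(F)(F)F` is a cyclohexene. At the transition state the reacting atoms form a ring of six, and the approach is endo, with the aldehyde carbonyl s-cis to the reacting C4-C6 double bond.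

How high would we put the climb with nothing but these structures? The forecaster reasoned that the fluorine would pull the diene orbitals down and make the climb somewhat harder than for a bare diene. It reasoned that the aldehyde and trifluoromethyl groups would make the enal hungry for electrons and ease the climb. The forecaster thought that the trifluoromethyl group at a forming bond would cost something as well. On balance it expected a barrier slightly under that of a plain diene with a plain enal. For the energy released, the forecaster argued that trading pi bonds for sigma bonds should pay handsomely. It expected the fluorine and the neighbouring aldehyde and trifluoromethyl groups on the ring to take something off that payment.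

Now we need a convention: what follows is electronic energy at ωB97M-V/def2-TZVP on geometries from B3LYP-D3(BJ)/def2-SVP in the gas phase wherever nothing else is named, with each barrier counted from the separated molecules. For this saddle point we write down a barrier in electronic energy above the separated molecules at ωB97M-V/def2-TZVP//B3LYP-D3(BJ)/def2-SVP in the gas phase that comes to 13.2 kcal/mol. The blind forecast of 19.0 kcal/mol for the barrier in electronic energy above the separated molecules at ωB97M-V/def2-TZVP//B3LYP-D3(BJ)/def2-SVP in the gas phase lies 5.8 kcal/mol over the calculated value. Across to the product we have a reaction energy of -49.6 kcal/mol in electronic energy between the separate, relaxed molecules of the two sides at ωB97M-V/def2-TZVP//B3LYP-D3(BJ)/def2-SVP in the gas phase. On that side of the board, the blind forecast of -36.0 kcal/mol for the reaction energy in electronic energy between the separate, relaxed molecules of the two sides at ωB97M-V/def2-TZVP//B3LYP-D3(BJ)/def2-SVP in the gas phase lies 13.6 kcal/mol over the calculated value.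

That one saddle point carries several numbers, and we go through them by level: on the geometries optimised at B3LYP-D3(BJ)/def2-SVP, the saddle point's and those of the minima on both sides, the barrier in electronic energy above the separated molecules in the gas phase comes to 5.4 kcal/mol at B3LYP-D3(BJ)/def2-SVP, 15.7 kcal/mol at B3LYP/6-31G(d), 3.9 kcal/mol at PBE0-D3(BJ)/def2-SVP and 13.2 kcal/mol at ωB97M-V/def2-TZVP. Counted against the geometry's own level, going from B3LYP-D3(BJ)/def2-SVP to B3LYP/6-31G(d)//B3LYP-D3(BJ)/def2-SVP, in electronic energy in the gas phase, raises the barrier, counted from the separated molecules, by 10.3 kcal/mol. With the other functional, going from B3LYP-D3(BJ)/def2-SVP to PBE0-D3(BJ)/def2-SVP//B3LYP-D3(BJ)/def2-SVP, in electronic energy in the gas phase, lowers the barrier, counted from the separated molecules, by 1.5 kcal/mol.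

We finish with the medium. For toluene, going from the gas phase to a conductor-like polarizable continuum model of toluene at B3LYP-D3(BJ)/def2-SVP, in electronic energy, moves the barrier, counted from the separated molecules, by 0.6 kcal/mol, which counts as about the same. Staying with toluene, going from the gas phase to the SMD (solvation model based on density) continuum model of toluene at B3LYP-D3(BJ)/def2-SVP, in electronic energy, moves the barrier, counted from the separated molecules, by 0.6 kcal/mol, which counts as about the same. For acetonitrile, going from the gas phase to a conductor-like polarizable continuum model of acetonitrile at B3LYP-D3(BJ)/def2-SVP, in electronic energy, raises the barrier, counted from the separated molecules, by 1.1 kcal/mol. And finally, going from the gas phase to the SMD (solvation model based on density) continuum model of acetonitrile at B3LYP-D3(BJ)/def2-SVP, in electronic energy, moves the barrier, counted from the separated molecules, by 0.7 kcal/mol, which counts as about the same.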